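Let us start from what is drawn. The reactant, `C[C@:6]1(c2c(F)c(F)c(F)c(F)c2F)[CH2:1][C:4](=O)[O:5]1`, is a four-membered ring made of C6, C1, C4 and O5. C6 carries a methyl group and a pentafluorophenyl group, and it is bonded to the ring oxygen O5. C1 is a plain methylene. C4 is the carbonyl carbon, held between C1 and O5.

A ring of four atoms can be cut across in two ways, and each cut takes two opposite ring bonds. In the loss of carbon dioxide, C1-C4 breaks and C6-O5 breaks. C1-C6 rises to a double bond and O5-C4 rises to a double bond, which leaves the alkene `[CH2:1]=[C:6](C)c1c(F)c(F)c(F)c(F)c1F` beside `O=[C:4]=[O:5]`. In the loss of a ketene the roles are exchanged: C1-C6 breaks and O5-C4 breaks. C1-C4 rises to a double bond and C6-O5 rises to a double bond, and we get the ketone `CC(=O)c1c(F)c(F)c(F)c(F)c1F` beside `C=C=O`.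

So we have our questions on the board. How far has each breaking bond come at its saddle point? Where does the charge sit on the four ring atoms? How high is each barrier from the common reactant?

A word on the yardsticks: the bond orders are of Wiberg's kind, in the IAO basis and the charges are IAO charges, at B3LYP-D3(BJ)/def2-SVP.

We take the loss of carbon dioxide to begin with. At its saddle point C6-O5 has covered 82% of the way to its product bond order at the transition state of the loss of carbon dioxide path, while C1-C4 has covered 35% of the way to its product bond order. As for the sequence, C6-O5 is further along than C1-C4 at the transition state of the loss of carbon dioxide path.

Now the other cut. In the calculation C1-C6 has covered 68% of the way to its product bond order at the transition state of the loss of a ketene path, and O5-C4 has covered 47% of the way to its product bond order. On the position along the way, the transition state is central in both paths.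

Now we need energies, and the convention is this: barriers are counted from the reactant at its lowest located minimum; unless something else is named they are given in electronic energy, in the gas phase, at ωB97M-V/def2-TZVP//B3LYP-D3(BJ)/def2-SVP. With the reactant as common zero, from the loss of a ketene path to the loss of carbon dioxide path the barrier in electronic energy above the reactant at its lowest located minimum at ωB97M-V/def2-TZVP//B3LYP-D3(BJ)/def2-SVP in the gas phase goes down by 15.2 kcal/mol, from 55.7 kcal/mol to 40.5 kcal/mol. On that basis the loss of carbon dioxide path is favoured over the loss of a ketene path, of the paths computed.

What lies at the far end of each cut? For the separated products the computed result is that the reaction energy in electronic energy between the separate, relaxed molecules of the two sides at ωB97M-V/def2-TZVP//B3LYP-D3(BJ)/def2-SVP in the gas phase on the loss of a ketene path, 29.2 kcal/mol, is higher than that on the loss of carbon dioxide path, -9.6 kcal/mol.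

Then we ask what sets the two saddle points apart, atom by atom. We begin at the ring oxygen, where the charge on O5 at the transition state of the loss of carbon dioxide path, -0.54 e, is more negative than that at the transition state of the loss of a ketene path, -0.37 e. At the carbon with the aryl and methyl groups, the charge on C6 at the transition state of the loss of a ketene path, 0.36 e, is more positive than that at the transition state of the loss of carbon dioxide path, 0.24 e. At the methylene, the charge on C1 at the transition state of the loss of carbon dioxide path, -0.37 e, is more positive than that at the transition state of the loss of a ketene path, -0.45 e.

That leaves the carbonyl carbon. How does the charge on C4 go with the barrier in this pair?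

In this pair the lower barrier in electronic energy above the reactant at its lowest located minimum at ωB97M-V/def2-TZVP//B3LYP-D3(BJ)/def2-SVP in the gas phase goes with the more positive charge on C4 at the transition state.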